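Bonds to make and break, straight from the drawing: `CCC[C:3]#[N+:1][S-:7].C[CH:5]=[CH2:9]>>CCC[C:3]1=[N:1][S:7][C@@H:5](C)[CH2:9]1`. The step drawn here, read from left to right, is a 1,3-dipolar cycloaddition of a nitrile sulfide to an alkene.

Two bonds form, C3-C9 and S7-C5, and nothing on the drawing breaks. The other two changes are changes of bond order. C3-N1 is drawn triple on the left and double on the right. C9-C5 drops to a single bond.

Now the partners. The nitrile sulfide `CCC[C:3]#[N+:1][S-:7]` is a chain of three reacting atoms: C3, N1 and S7. C3 carries a propyl group and has N1 as its only other neighbour. N1 stands in the middle of the chain with a formal plus charge. S7 is the terminal atom, with a formal minus charge and no substituent. The two formal charges cancel, and the molecule is neutral overall.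

The alkene `[CH2:9]=[CH:5]C` is propene, with its double bond between C5 and C9. C5 bears a methyl group and one hydrogen. C9 is the methylene end, with two hydrogens.

The orientation as drawn: the carbon end of the chain, C3, bonds to the methylene carbon C9, and the sulfur end, S7, bonds to C5, the carbon with the methyl group. N1 gains no new neighbour. No bond inside the propyl or the methyl group changes.

New in `CCC[C:3]1=[N:1][S:7][C@@H:5](C)[CH2:9]1` is a five-membered ring of C3, N1, S7, C5 and C9, with no formal charges left. C3 keeps its propyl group outside the ring, S7 now has a carbon neighbour, and C5 is a stereocentre, drawn as one configuration, with its methyl group and one hydrogen.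

Both barriers count from the separated molecules, at B3LYP-D3(BJ)/def2-SVP in the gas phase, with geometries and harmonic frequencies of that level; in this class two molecules meet at the saddle point. Zero-point energy is what a molecule's vibrations keep at absolute zero; a barrier takes in its change from starting point to saddle point. This reaction's barrier: 4.7 kcal/mol in electronic energy, 5.7 kcal/mol with zero-point energy; the correction is +1.0 kcal/mol. Over 491 counted reactions of the class: a median of +1.0 kcal/mol, +0.7 kcal/mol to +1.3 kcal/mol for four in five. Adding 1.0 kcal/mol to the electronic barrier of each of these reactions gave the one with zero-point energy to within 0.3 kcal/mol in at least four cases in five: the margin to keep. Here: 4.7 kcal/mol plus 1.0 kcal/mol makes 5.7 kcal/mol, against 5.7 kcal/mol computed: 0.0 kcal/mol apart, inside the margin.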